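`C/[CH:8]=[CH:9]/[CH:1]=[CH2:7].N#C/[CH:2]=[CH:6]/Cl>>C[C@H:8]1[CH:9]=[CH:1][CH2:7][C@@H:6](Cl)[C@@H:2]1C#N`

`CC(=O)O/[CH:8]=[CH:9]/[CH:1]=[CH2:7].N#C/[CH:2]=[CH:6]/Cl>>CC(=O)O[C@@H:8]1[CH:9]=[CH:1][CH2:7][C@H:6](Cl)[C@H:2]1C#N`

Read from left to right, both reactions drawn here are of one class: each is a Diels-Alder reaction.

The single change between the two structures: the group on C8 is a methyl group in the methyl member and an acetoxy group in the acetoxy member, joined to C8 through its ester oxygen. Nothing else in the drawings differs. In each reaction one partner is a diene, the chain C8, C9, C1, C7, with C7 a bare methylene end and C8 the substituted end. The other partner is an alkene whose two carbons are C2 and C6, with a cyano group on C2 and a chlorine on C6. In both members two bonds form, C7-C6 and C8-C2, and no bond breaks outright. C9-C8 drops to a single bond. C7-C1 drops to a single bond. C6-C2 drops to a single bond. C1-C9 rises to a double bond. The varied group sits directly on a reacting atom: C8 is one end of the new bond C8-C2. Each product is a ring of six carbons, running C8, C9, C1, C7, C6, C2, which keeps the chlorine, the cyano group and the varied group on their atoms.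

One set of geometries, from B3LYP-D3(BJ)/def2-SVP, serves both levels; electronic energy and the gas phase hold for every barrier here; two barriers that lie 1.0 kcal/mol or less apart count as too close to call; either member's barrier starts from the separated molecules. Each member's transition state is the exo one; the endo paths are not compared here.

At M06-2X/def2-TZVP one finds a barrier of 17.9 kcal/mol for the methyl member and of 19.6 kcal/mol for the acetoxy member: the methyl member has the lower one, by 1.7 kcal/mol.

The methyl member comes to a barrier of 18.7 kcal/mol at ωB97M-V/def2-TZVP, the acetoxy member to one of 20.0 kcal/mol; the methyl member's is the lower by 1.3 kcal/mol.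

From M06-2X/def2-TZVP to ωB97M-V/def2-TZVP the methyl member's barrier moves by +0.8 kcal/mol and the acetoxy member's by +0.4 kcal/mol; the acetoxy member's barrier less the methyl member's makes a gap of +1.7 kcal/mol before the change and of +1.3 kcal/mol after, a move of 0.4 kcal/mol.

Among 3,577 counted pairs that 3,821 reactions of the class form, barriers move by 0.8 kcal/mol in the median, gaps by 0.2 kcal/mol, each taken without its sign; in eight of ten pairs the gap moves by 0.3 kcal/mol at most; 1,957 of the pairs have a gap that is called at M06-2X/def2-TZVP: at ωB97M-V/def2-TZVP the order is kept in 1,832 of these, turned round in none and too close to call in 125; this pair is one of those counted.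

When a further pair of the class is taken up, what the gap is at M06-2X/def2-TZVP serves as the estimate at ωB97M-V/def2-TZVP, and 0.3 kcal/mol is what eight of ten keep within; a barrier by itself moves by 0.8 kcal/mol in the median, at least twice as far as a gap (0.2 kcal/mol); how true either level is lies outside these numbers.

This pair's own move of the gap, 0.4 kcal/mol, lies beyond the 0.3 kcal/mol of eight in ten; and the order stands: the lower barrier is the methyl member's at M06-2X/def2-TZVP and at ωB97M-V/def2-TZVP.

How often such an estimate holds was counted on some computed cases of the class; for further cases it may hold less often.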